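The two partners can be read straight from their drawings. `[CH:7]#[N+:9][O-:3]` is a nitrile oxide with one hydrogen on its terminal carbon C7, a formally positive N9 in the middle and a formally negative O3 at the other end. `CC(=O)O[C:8]1=[CH:5]CCC1` is a cyclopentene whose double bond joins C8 and C5. C8 carries the acetoxy group through its ester oxygen, C5 carries one hydrogen, and three methylene groups complete the ring.

Each end of the three-atom unit C7, N9, O3 has to meet one end of the double bond, and two orientations exist. The acetoxy-bearing carbon at carbon path is `[CH:7]#[N+:9][O-:3].CC(=O)O[C:8]1=[CH:5]CCC1>>CC(=O)O[C@:8]12CCC[C@H:5]1[O:3][N:9]=[CH:7]2`. Here C7-C8 and O3-C5 form. In its product, `CC(=O)O[C@@:8]12[CH:7]=[N:9][O:3][C@@H:5]1CCC2`, C8 holds the acetoxy oxygen and is bonded to C7, while C5 holds O3. The acetoxy-bearing carbon at oxygen path is `[CH:7]#[N+:9][O-:3].CC(=O)O[C:8]1=[CH:5]CCC1>>CC(=O)O[C@@:8]12CCC[C@@H:5]1[CH:7]=[N:9][O:3]2`. Here C7-C5 and O3-C8 form. In its product, `CC(=O)O[C@@:8]12CCC[C@@H:5]1[CH:7]=[N:9][O:3]2`, C8 holds two oxygen atoms, the acetoxy oxygen and O3. On both paths C8-C5 drops to a single bond, C7-N9 drops from a triple to a double bond, and the reacting atoms form a ring of five atoms at the transition state. In either product the new five-membered ring is fused to the carbocycle along C8-C5. Which orientation has the lower barrier, and by how much?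

The forecaster reasoned that the lone pair of the acetoxy oxygen would push electron density toward C5. That should leave C5 as the nucleophilic end of the double bond and C8 as its electrophilic end. In the dipole, C7 was thought to be the electrophilic site and O3 the nucleophilic one. The forecaster expected that matched ends would pair C7 with C5 and O3 with C8. The forecaster thought that a carbon bearing both the ring oxygen and the acetoxy oxygen would be a stabilising arrangement. Bonding to the substituted C8 from the slim terminal oxygen should cost less than bonding from the carbon end of the dipole. The forecaster judged that these arguments would reinforce one another. The forecaster expected that the acetoxy-bearing carbon at oxygen path would have the lower barrier, and that the rival path would lie above it by a definite gap.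

Throughout, energies are given in electronic energy at ωB97M-V/def2-TZVP//B3LYP-D3(BJ)/def2-SVP in the gas phase, unless something else is named, and a barrier is counted from the separated molecules. Concerning the two barriers, the blind forecast that the acetoxy-bearing carbon at oxygen path would have the lower barrier holds: the barrier in electronic energy above the separated molecules at ωB97M-V/def2-TZVP//B3LYP-D3(BJ)/def2-SVP in the gas phase on the acetoxy-bearing carbon at carbon path, 14.5 kcal/mol, is higher than that on the acetoxy-bearing carbon at oxygen path, 12.5 kcal/mol. The blind forecast of 3.5 kcal/mol for the gap by which the acetoxy-bearing carbon at oxygen path would lie below the other, both barriers taken in electronic energy above the separated molecules at ωB97M-V/def2-TZVP//B3LYP-D3(BJ)/def2-SVP in the gas phase, came out 1.5 kcal/mol too large, which counts as a hit.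

The saddle points themselves come next. Charges are IAO charges and bond orders are Wiberg bond orders in the IAO basis, at B3LYP-D3(BJ)/def2-SVP. The optimised structure shows lengths of 2.21 Å for C7-C8 and 2.33 Å for O3-C5 at the transition state of the acetoxy-bearing carbon at carbon path, and its rival shows lengths of 2.19 Å for C7-C5 and 2.48 Å for O3-C8 at the transition state of the acetoxy-bearing carbon at oxygen path. The transition state is early in both paths. The acetoxy-bearing carbon at oxygen path is favoured over the acetoxy-bearing carbon at carbon path, of the paths computed. In the calculation, the barrier in electronic energy above the separated molecules at ωB97M-V/def2-TZVP//B3LYP-D3(BJ)/def2-SVP in the gas phase of the acetoxy-bearing carbon at oxygen path lies 2.0 kcal/mol below that of the acetoxy-bearing carbon at carbon path.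

What distinguishes the two saddle points? The oxygen end of the dipole offers one comparison: the charge on O3 at the transition state of the acetoxy-bearing carbon at oxygen path, -0.36 e, is more negative than that at the transition state of the acetoxy-bearing carbon at carbon path, -0.32 e. The carbon carrying the acetoxy group appears as C8 with a charge of 0.15 e at the transition state of the acetoxy-bearing carbon at carbon path and as C8 with a charge of 0.21 e at the transition state of the acetoxy-bearing carbon at oxygen path. The other alkene carbon stands as C5 with a charge of -0.12 e at the transition state of the acetoxy-bearing carbon at carbon path and as C5 with a charge of -0.19 e at the transition state of the acetoxy-bearing carbon at oxygen path. Turning to the products, the reaction energy in electronic energy between the separate, relaxed molecules of the two sides at ωB97M-V/def2-TZVP//B3LYP-D3(BJ)/def2-SVP in the gas phase on the acetoxy-bearing carbon at carbon path, -53.0 kcal/mol, is higher than that on the acetoxy-bearing carbon at oxygen path, -57.6 kcal/mol. The final comparison concerns the barriers again: the barrier in electronic energy above the separated molecules at B3LYP-D3(BJ)/def2-SVP in the gas phase on the acetoxy-bearing carbon at oxygen path, 7.8 kcal/mol, is lower than that on the acetoxy-bearing carbon at carbon path, 10.3 kcal/mol.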